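The forecaster saw the structures, the bonds that change, the level, the medium and the question put to it, and it saw no number of the calculation. The reaction before it was `[CH:7]#[N+:3][S-:8].C[C:4](C)=[CH:2]c1ccc(Br)cc1>>C[C:4]1(C)[S:8][N:3]=[CH:7][C@H:2]1c1ccc(Br)cc1`. As drawn, from left to right, this step is a 1,3-dipolar cycloaddition of a nitrile sulfide to an alkene. Partner A is `[CH:7]#[N+:3][S-:8]`, which bears N3, C7 and S8, and partner B is `C[C:4](C)=[CH:2]c1ccc(Br)cc1`, which bears C2 and C4.

The drawing alone gives a good deal. In partner A, C7 carries one hydrogen and is joined by a triple bond to N3, and N3 is joined to S8; N3 bears a formal positive charge and S8 a formal negative one. In partner B, a double bond joins C2, which carries one hydrogen and the bromophenyl ring, to C4, which carries two methyl groups. Two bonds form, C7-C2 and S8-C4. C2-C4 drops to a single bond, and C7-N3 is drawn triple on the left and double on the right. The product as drawn is a five-membered ring holding one sulfur, one nitrogen and three carbons. The drawing leaves open how high the climb is, how long the two new contacts are at the saddle point, and how far the path has come there.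

On these questions the forecaster reasoned from the partners. It reasoned that C7 was the more electrophilic end of the dipole. It thought that C2 carried the larger coefficient of the occupied alkene orbital. The forecaster expected C7-C2 to be well advanced at the transition state for these reasons. The forecaster expected S8-C4 to stay long there, because it thought sulfur bonds long and judged the two methyl groups a hindrance at C4. The forecaster inferred an early transition state from a strongly exothermic step and long forming bonds. It judged partner A a high-energy and weakly stabilized dipole. It expected the bromophenyl group to lower the barrier somewhat. It expected the two methyl groups to add some cost. The forecaster judged these effects against each other and expected a definite barrier counted from the complex of the two partners.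

The geometry of the saddle point is the natural place to begin. The optimised structure has C7-C2 measuring 2.21 Å at the transition state. The forecast of 2.20 Å for C7-C2 came out 0.01 Å too short, which counts as a hit. The contact at the sulfur end comes out as S8-C4 measuring 2.86 Å. The forecast of 2.70 Å for S8-C4 came out 0.16 Å too short. The ring then closes with C7-C2 measuring 1.52 Å at the product end of the path and S8-C4 measuring 1.88 Å.

Lengths alone leave the extent of bonding open, and bond orders address it. The charges are IAO charges and the bond orders are of Wiberg's kind, in the IAO basis, at B3LYP-D3(BJ)/def2-SVP. The two new contacts carry a bond order of 0.29 for C7-C2 at the transition state and a bond order of 0.22 for S8-C4. The bonds of the partners stand at a bond order of 2.24 for C7-N3 and a bond order of 1.54 for C2-C4. C7-C2 has covered 30% of the way to its product bond order, and S8-C4 has covered 23% of the way to its product bond order. The two forming bonds have made 27% of their change in bond order on average. The computed path has a synchronicity of 0.88 at the transition state. As for the look of the saddle point, the blind forecast that the transition state would be early holds: this is an early transition state. Along the path the bonds change in one stage.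

The atoms can be followed along the same stretch of path. At the sulfur end the calculation has S8 with a charge of -0.10 e at the reactant end of the path and S8 with a charge of -0.03 e at the transition state. On partner B it has C2 with a charge of -0.18 e at the reactant end of the path and C2 with a charge of -0.18 e at the transition state. The frontier orbitals offer a further view of the pair: the gap from the HOMO of partner A to the LUMO of partner B at B3LYP-D3(BJ)/def2-SVP, 5.2 eV, and the gap from the HOMO of partner B to the LUMO of partner A at B3LYP-D3(BJ)/def2-SVP, 5.4 eV, are about the same.

Energies remain. Energies are given in enthalpy at ωB97M-V/def2-TZVP//B3LYP-D3(BJ)/def2-SVP in the gas phase, unless something else is named, and a barrier is counted from the complex of the two partners. The step as a whole comes to a reaction energy of -43.6 kcal/mol in enthalpy between the minima at the two ends of the path at ωB97M-V/def2-TZVP//B3LYP-D3(BJ)/def2-SVP in the gas phase. Reaching the saddle geometry costs each partner energy, and the electronic distortion energy of partner A at B3LYP-D3(BJ)/def2-SVP in the gas phase, 14.9 kcal/mol, is larger than that of partner B, 7.7 kcal/mol. Opposite this cost the calculation places an electronic interaction energy of -17.5 kcal/mol between the two distorted partners at the transition state at B3LYP-D3(BJ)/def2-SVP in the gas phase.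

Continuum solvent enters at this point. Going from the gas phase to the SMD (solvation model based on density) continuum model of toluene at B3LYP-D3(BJ)/def2-SVP, in electronic energy, raises the barrier, counted from the separated molecules, by 2.3 kcal/mol. Going from the gas phase to the SMD (solvation model based on density) continuum model of acetonitrile at B3LYP-D3(BJ)/def2-SVP, in electronic energy, raises the barrier, counted from the separated molecules, by 3.2 kcal/mol.

The remaining question is the height of the climb itself. Keeping the structures of the saddle point and of the minima on both sides as B3LYP-D3(BJ)/def2-SVP gave them, the barrier in enthalpy above the complex of the two partners in the gas phase is 12.4 kcal/mol at B3LYP-D3(BJ)/def2-SVP, 14.6 kcal/mol at B3LYP/6-31G(d), 11.9 kcal/mol at B3LYP-D3(BJ)/6-31G(d), 15.4 kcal/mol at ωB97X-D/def2-SVP and 15.5 kcal/mol at ωB97M-V/def2-TZVP. The blind forecast of 12.0 kcal/mol for the barrier in enthalpy above the complex of the two partners at ωB97M-V/def2-TZVP//B3LYP-D3(BJ)/def2-SVP in the gas phase came out 3.5 kcal/mol too low.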